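Start with the groups around the reacting atoms in the reaction as drawn: `C[C@@H]1[C@H](c2ccccc2)[C@@H:3]2[CH:5]=[CH:1][C@H:6]1[C:7](=O)[O:9]2>>O=[C:7]=[O:9].C[C@@H]1[C@H](c2ccccc2)[CH:3]=[CH:5][CH:1]=[CH:6]1`. As drawn, from left to right, this step is a retro-Diels-Alder loss of carbon dioxide from the bicyclic adduct of a 2-pyrone and an alkene. What does C3 carry? It bears one hydrogen and the ring oxygen O9, and it is bonded to C5 of the alkene unit and to the ring carbon bearing the phenyl group. And C6? It bears one hydrogen and the carbonyl carbon C7, and it is bonded to C1, the other alkene carbon, and to the ring carbon bearing the methyl group. C7 carries a carbonyl oxygen and a single bond to O9, which makes C7 and O9 an ester bridge between C3 and C6. How many bridges join those two bridgehead carbons? Three, each two atoms long: C5 and C1 with their double bond, the two carbons bearing phenyl and methyl, and O9 with C7. Which bonds must change? C6-C7 breaks and C3-O9 breaks, and the ester bridge leaves as carbon dioxide, in which O9-C7 rises to a double bond. In the carbon skeleton, C6-C1 rises to a double bond, C5-C3 rises to a double bond, and C1-C5 drops to a single bond. What is new is a ring of six carbons with two double bonds, in which C3 and C6 each bear one hydrogen and no bond to the lost bridge. On geometries from B3LYP-D3(BJ)/def2-SVP throughout: electronic energies in the gas phase, with barriers from the reactant at its lowest located minimum. Between M06-2X/def2-TZVP and ωB97M-V/def2-TZVP this step's barrier moves by -0.6 kcal/mol: from 38.9 kcal/mol to 38.3 kcal/mol. In its class, 244 steps computed alike, the same change comes to -0.5 kcal/mol in the median and to between -0.7 kcal/mol and -0.2 kcal/mol in eight of ten: this step lies inside that span. To estimate the barrier at ωB97M-V/def2-TZVP of a next step computed alike, take its barrier at M06-2X/def2-TZVP, add the median of the class and keep 0.3 kcal/mol as allowance; eight of ten or more of the counted steps lay inside. Left as it stands, this step's 38.9 kcal/mol at M06-2X/def2-TZVP lies 0.6 kcal/mol from its barrier at ωB97M-V/def2-TZVP; the sum with the median, 38.4 kcal/mol, is 0.1 kcal/mol off, within the allowance. This step is itself among the 244 steps counted.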